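Note to self: begin with what sits on the reacting atoms in `C[C:3]#[N+:1][N-:9][C:4](c1ccncc1)=[CH2:2]>>C[C:3]1=[N:1][N:9]=[C:4](c2ccncc2)[CH2:2]1`. C3 carries a methyl group, and its other bond is the triple bond to N1. N1 bears a formal plus charge, has no substituent of its own and links C3 to N9. N9 bears a formal minus charge, also has no substituent, and links N1 to C4. C4 carries a pyridyl group, a six-membered ring with its nitrogen opposite the point of attachment, and has a double bond to C2. C2 is a methylene end with two hydrogens.

As drawn, from left to right, this step is a 1,5-electrocyclisation of an N-vinyl nitrile imine.

Now the account, read across the arrow. The reactant is an open chain of five atoms, in the order C3, N1, N9, C4, C2, with the methyl group on C3 and the pyridyl group on C4. The two ends of that chain, C3 and C2, become bonded. C3-C2 forms, and it is the one new bond of the step; no bond breaks. C3-N1 goes from triple as drawn to double as drawn. C4-C2 drops to a single bond. N9-C4 rises to a double bond. N9-N1 is drawn single on both sides of the arrow.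

The product is a neutral ring of five atoms: C3, N1, N9, C4 and C2. Its two nitrogens are neighbours, each with a double bond to a ring carbon: N1 to C3 and N9 to C4. The formal plus on N1 and the formal minus on N9 are gone from the drawing. C3 still carries the methyl group and now has single bonds to that group and to C2. C4 still carries the pyridyl group and has a single bond to C2. C2 stands between C3 and C4 as the ring's methylene, with its two hydrogens in place. No hydrogen moves and no atom leaves, so product and reactant are isomers. The pyridine ring and the methyl group are drawn the same on both sides.

How far a bond has come means the share that it has made of its change in Wiberg bond order between the path's two ends; energies are electronic, at B3LYP-D3(BJ)/def2-SVP, in the gas phase, counted from the minimum at the reactant end of the path.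

The step has a barrier of 17.8 kcal/mol and a reaction energy of -40.4 kcal/mol.

At the saddle point C3-C2 measures 2.40 Å (bond order 0.32).

The forming bond has come 26% of its way at the saddle point; the 104 steps of its class computed alike show a median of 26%, eight of ten between 25% and 28%: this step lies at that median.

Up to a reaction energy of -39.9 kcal/mol, their median, these steps make up the more downhill half, with saddle points at a median of 26%; the other half at 27%: within a point of each other: in this class the two halves do not part; this step is of the more downhill half.

Over 154 classes computed alike the classes' saddle points lie at a median of 26% in the most downhill third of the classes, by their median reaction energies (-108.0 kcal/mol to -35.0 kcal/mol), of 39% in the middle third and of 51% in the third at the uphill end (-10.0 kcal/mol to +38.3 kcal/mol); this step's class, at -39.9 kcal/mol, stands in the first third; for related steps textbooks know this direction, the more downhill the earlier the saddle point, as the Hammond postulate.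

On a next step of this step's class allow for 2 points to either side of the class's median: eight of ten or more of its steps lie within that. On the same geometries the more reliable ωB97M-V/def2-TZVP gives this step a reaction energy of -50.8 kcal/mol. At ωB97M-V/def2-TZVP the median reaction energy for this step's class would be about -51 kcal/mol in place of -39.9 kcal/mol.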